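`COC(=O)[N-:3]/[N+:9](C)=[N:1]/C.FC(F)(F)[C:4]#[CH:5]>>COC(=O)[N:3]1[N:9](C)[N:1](C)[C:4](C(F)(F)F)=[CH:5]1`

`COC(=O)[N-:3]/[N+:9](C)=[N:1]/C.CS[C:4]#[CH:5]>>COC(=O)[N:3]1[N:9](C)[N:1](C)[C:4](SC)=[CH:5]1`

The pair shown is made of two reactions of a single class: from left to right as drawn, a 1,3-dipolar cycloaddition of an azimine to an alkyne each time.

The single change between the two structures is the group on C4: the trifluoromethyl member carries a trifluoromethyl group there, and the methylthio member carries a methylthio group, joined to C4 through its sulfur. On the left-hand side of each reaction stand two separate molecules. One is the azimine, a chain of three nitrogens: N3 carries the methyl ester group and a negative charge, N9 in the middle carries a methyl group and a positive charge, and N1 at the other end carries a methyl group and is double-bonded to N9. The other molecule is a terminal alkyne, with the hydrogen on C5 and the varied group on C4. On the right-hand side of each reaction stands one molecule, a five-membered ring of N3, N9, N1, C4 and C5, with the formal charges gone. It has two bonds that the left-hand side lacks: N1-C4 and N3-C5. No link between two atoms is gone. N1-N9 drops to a single bond, and C4-C5, a triple bond on the left, is a double bond on the right. The varied group stands directly on C4 on both sides, on an alkyne carbon on the left and on a ring carbon on the right. C4 is itself an atom whose bonds change: it is the carbon end of the new N1-C4 bond.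

Only the kind of energy changes; level and medium stay B3LYP-D3(BJ)/def2-SVP and the gas phase; reactants and products keep the structures optimised at B3LYP-D3(BJ)/def2-SVP, where their harmonic frequencies are computed as well; reaction energies are ranked with their signs, the more negative being the lower, and not ranked at 1.0 kcal/mol or less apart; both reaction energies are defined alike: the difference between the separate, relaxed molecules of the two sides, with the left-hand side subtracted; free energy is meant at 298.15 K, with each molecule as an ideal gas at 1 atm; two molecules end as one in both reactions: translation and rotation are given up for vibration, a loss of entropy that the free energy counts and the electronic energy does not.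

Taken in electronic energy, the reaction energy is -71.1 kcal/mol in the trifluoromethyl member's case and -66.6 kcal/mol in the methylthio member's: the trifluoromethyl member is lower in reaction energy by 4.5 kcal/mol.

In free energy, -53.9 kcal/mol is computed as the reaction energy of the trifluoromethyl member, -49.0 kcal/mol as that of the methylthio member: the trifluoromethyl member is lower in reaction energy by 4.9 kcal/mol.

The difference, the methylthio member's reaction energy less the trifluoromethyl member's, is itself a reaction energy: that of a formal exchange, the methylthio member's reaction run forwards and the trifluoromethyl member's run backwards.

As the kind of energy changes, the trifluoromethyl member's reaction energy shifts by +17.2 kcal/mol, the methylthio member's by +17.6 kcal/mol; with its sign, the difference is +4.5 kcal/mol before and +4.9 kcal/mol after the change, 0.4 kcal/mol apart.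

The count for this class covers 570 pairs built from 377 reactions: by size, reaction energies shift by 17.1 kcal/mol in the median and differences change by 0.7 kcal/mol; eight in ten differences change by no more than 1.3 kcal/mol; for the 447 pairs that can be ranked in electronic energy, the ranking in free energy is the same in 418, reversed in 1 and too close to call in 28; this pair was itself counted.

For one more pair from the class, estimate the difference in free energy by the one in electronic energy; eight times out of ten the two lie within 1.3 kcal/mol; in 418 of the 447 ranked pairs the lower member stays the same; one reaction energy alone shifts by 17.1 kcal/mol in the median, at least double the 0.7 kcal/mol of a difference; what is measured is the change of the kind of energy, not the error of the harmonic treatment.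

In this pair the difference changes by 0.4 kcal/mol, within the rule's 1.3 kcal/mol; the ranking is the same both times: the trifluoromethyl member lies lower in electronic energy and in free energy.

How often such an estimate holds was counted on some computed cases of the class; for further cases it may hold less often.

With the geometries unchanged, a better level, ωB97M-V/def2-TZVP, gives electronic reaction energies of -68.9 kcal/mol for the trifluoromethyl member and -64.6 kcal/mol for the methylthio member.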